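`C[C:4]1=[C:1](c2cccc(Cl)c2)[CH2:7]O[CH2:6]1`

The reacting carbons C6 and C7 are ring methylene groups, each bonded to the ring oxygen. C6 is joined to C4, which bears a methyl group, and C7 is joined to C1, which bears a chlorinated aryl group. C1 and C4 share the ring double bond, and the ring has five atoms. The step as drawn is `C[C:4]1=[C:1](c2cccc(Cl)c2)[CH2:7]O[CH2:6]1>>C[c:4]1[c:1](-c2cccc(Cl)c2)[cH:7]o[cH:6]1.[H][H]`.

The step drawn here, read from left to right, is a loss of dihydrogen from a five-membered ring (a 1,4-elimination across the ring).

In the same step H7-H6 forms, H7-C7 and C6-H6 break, C1-C4 drops to a single bond, and C7-C1 and C4-C6 each rise to a double bond. The forecaster pictured a tight saddle point with H7-C7 and C6-H6 largely broken ahead of any payback from the new ring. The forecaster assumed that the groups on C1 and C4 would do little for those breaking bonds. Their conjugation with the new ring and lone-pair help from the oxygen should trim the barrier only mildly. The forecaster reasoned that the new ring would fall short of the cost of trading H7-C7 and C6-H6 for H7-H6 and expected an uphill step in electronic energy.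

Now for the height of the climb: what follows is electronic energy at ωB97M-V/def2-TZVP on geometries from B3LYP-D3(BJ)/def2-SVP in the gas phase wherever nothing else is named, with each barrier counted from the reactant at its lowest located minimum. The calculation finds a barrier in electronic energy above the reactant at its lowest located minimum at ωB97M-V/def2-TZVP//B3LYP-D3(BJ)/def2-SVP in the gas phase that comes to 54.1 kcal/mol. On that height, the blind forecast of 57.0 kcal/mol for the barrier in electronic energy above the reactant at its lowest located minimum at ωB97M-V/def2-TZVP//B3LYP-D3(BJ)/def2-SVP in the gas phase was 2.9 kcal/mol too high.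

With zero-point energy counted, the step shows a barrier in electronic energy with zero-point energy above the reactant at its lowest located minimum at ωB97M-V/def2-TZVP//B3LYP-D3(BJ)/def2-SVP in the gas phase that comes to 49.5 kcal/mol. Enthalpy gives a barrier in enthalpy above the reactant at its lowest located minimum at ωB97M-V/def2-TZVP//B3LYP-D3(BJ)/def2-SVP in the gas phase that comes to 49.0 kcal/mol. Free energy gives a barrier in free energy (harmonic, 1 atm) above the reactant at its lowest located minimum at ωB97M-V/def2-TZVP//B3LYP-D3(BJ)/def2-SVP in the gas phase that comes to 50.2 kcal/mol. The Grimme treatment of low modes gives a barrier in free energy (low modes after Grimme, 1 atm) above the reactant at its lowest located minimum at ωB97M-V/def2-TZVP//B3LYP-D3(BJ)/def2-SVP in the gas phase that comes to 50.0 kcal/mol. The standard state of a free energy for a dissolved species fixes the concentration at which that species is counted, and a gas-phase figure can be restated from a pressure reference to a molar one. On the molar scale the harmonic figure is a barrier in free energy (harmonic, 1 M) above the reactant at its lowest located minimum at ωB97M-V/def2-TZVP//B3LYP-D3(BJ)/def2-SVP in the gas phase that comes to 50.2 kcal/mol, and the Grimme figure is a barrier in free energy (low modes after Grimme, 1 M) above the reactant at its lowest located minimum at ωB97M-V/def2-TZVP//B3LYP-D3(BJ)/def2-SVP in the gas phase that comes to 50.0 kcal/mol.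

The same geometries can be rescored by other methods. The barrier in electronic energy above the reactant at its lowest located minimum in the gas phase, always with the saddle point and the minima on both sides as optimised at B3LYP-D3(BJ)/def2-SVP, comes to 51.1 kcal/mol at B3LYP-D3(BJ)/def2-SVP, 52.8 kcal/mol at B3LYP-D3(BJ)/def2-TZVP, 56.3 kcal/mol at M06-2X/6-31G(d), 51.1 kcal/mol at PBE0-D3(BJ)/def2-TZVP and 54.1 kcal/mol at ωB97M-V/def2-TZVP. Set against B3LYP-D3(BJ)/def2-SVP, B3LYP-D3(BJ)/def2-TZVP//B3LYP-D3(BJ)/def2-SVP raises the barrier, counted from the reactant at its lowest located minimum, by 1.7 kcal/mol, both in electronic energy in the gas phase. Next, set against B3LYP-D3(BJ)/def2-SVP, M06-2X/6-31G(d)//B3LYP-D3(BJ)/def2-SVP raises the barrier, counted from the reactant at its lowest located minimum, by 5.2 kcal/mol, both in electronic energy in the gas phase. The third comparison is this: set against B3LYP-D3(BJ)/def2-SVP, PBE0-D3(BJ)/def2-TZVP//B3LYP-D3(BJ)/def2-SVP moves the barrier, counted from the reactant at its lowest located minimum, by 0.0 kcal/mol, which counts as about the same, both in electronic energy in the gas phase.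

Solvent comes last. For acetonitrile, going from the gas phase to a conductor-like polarizable continuum model of acetonitrile at B3LYP-D3(BJ)/def2-SVP, in electronic energy, moves the barrier, counted from the reactant at its lowest located minimum, by 0.2 kcal/mol, which counts as about the same, and going from the gas phase to the SMD (solvation model based on density) continuum model of acetonitrile at B3LYP-D3(BJ)/def2-SVP, in electronic energy, moves the barrier, counted from the reactant at its lowest located minimum, by 0.3 kcal/mol, which counts as about the same. For toluene, going from the gas phase to a conductor-like polarizable continuum model of toluene at B3LYP-D3(BJ)/def2-SVP, in electronic energy, moves the barrier, counted from the reactant at its lowest located minimum, by 0.1 kcal/mol, which counts as about the same, and going from the gas phase to the SMD (solvation model based on density) continuum model of toluene at B3LYP-D3(BJ)/def2-SVP, in electronic energy, moves the barrier, counted from the reactant at its lowest located minimum, by 0.3 kcal/mol, which counts as about the same.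

That leaves where the step leads. The path shows a reaction energy in electronic energy between the minima at the two ends of the path at ωB97M-V/def2-TZVP//B3LYP-D3(BJ)/def2-SVP in the gas phase that comes to 14.6 kcal/mol. The same path also shows a reaction energy in electronic energy between the minima at the two ends of the path at B3LYP-D3(BJ)/def2-SVP in the gas phase that comes to 13.2 kcal/mol. The separated molecules show a reaction energy in electronic energy between the separate, relaxed molecules of the two sides at ωB97M-V/def2-TZVP//B3LYP-D3(BJ)/def2-SVP in the gas phase that comes to 15.7 kcal/mol. The blind forecast of 12.0 kcal/mol for the reaction energy in electronic energy between the separate, relaxed molecules of the two sides at ωB97M-V/def2-TZVP//B3LYP-D3(BJ)/def2-SVP in the gas phase was 3.7 kcal/mol too low.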